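`COc1ccc([C:2]([O:9][CH2:1][CH:4]=[CH2:7])=[S:8])cc1`

A para-methoxyphenyl group sits on C2 in `COc1ccc([C:2]([O:9][CH2:1][CH:4]=[CH2:7])=[S:8])cc1>>COc1ccc([C:2](=[O:9])[S:8][CH2:7][CH:4]=[CH2:1])cc1`. As drawn, from left to right, this step is a [3,3] rearrangement of an O-allylic thiono compound to the S-allylic thiolo compound, drawn as one step. The methoxy group stands on the ring carbon para to the one joined to C2, outside the reacting atoms. The reactant `[CH2:7]=[CH:4][CH2:1][O:9][C:2](=[S:8])c1ccc(OC)cc1` is the thiono ester of para-methoxybenzoic acid: S8 is doubly bonded to C2, and O9 bears an allyl group through its methylene carbon C1. In that allyl group the double bond is C4-C7. No substituent stands on the allyl carbons: C1 bears two hydrogens, C4 one and C7 two. S8, C2, O9, C1, C4 and C7 make up an open chain of six atoms, with S8 and C7 at its two ends. The product `[CH2:1]=[CH:4][CH2:7][S:8][C:2](=[O:9])c1ccc(OC)cc1` is the thiol ester of the same acid: O9 is the carbonyl oxygen on C2, S8 bears the allyl group through the methylene carbon C7, and C1 is now the terminal methylene carbon. The new bond is S8-C7, which joins the two ends of the chain, and the bond lost is O9-C1. C2-O9 rises to a double bond, and S8-C2 drops to a single bond. C1-C4 rises to a double bond, and C4-C7 drops to a single bond. The two reaction energies told here are taken between the reactant and the product, each at its lowest located minimum, as the product side's energy less the reactant side's; energies, geometries and harmonic frequencies alike come from B3LYP-D3(BJ)/def2-SVP, gas phase; throughout this class one molecule becomes another. This step's reaction energy is -10.8 kcal/mol in electronic energy and -11.5 kcal/mol with zero-point energy: a correction of -0.7 kcal/mol. Zero-point energy is what vibrations hold even at absolute zero; no molecule is gained or lost here, so the correction reflects stiffer or softer vibrations, not more or fewer of them. Leaving the class aside and counting all 14,077 computed steps in which one molecule becomes another, none larger than 26 non-hydrogen atoms, the median correction is 0.0 kcal/mol, four in five from -0.9 kcal/mol to +1.8 kcal/mol; so a step of no known class is estimated by its electronic reaction energy unchanged, with 1.8 kcal/mol as the margin. In this one class 344 steps are counted: median correction -0.8 kcal/mol, four fifths of them between -1.0 kcal/mol and -0.7 kcal/mol; this step's own correction lies at the upper end of that range. The reaction energy with zero-point energy of a further step of this class is estimated by its electronic reaction energy less 0.8 kcal/mol, the margin being 0.2 kcal/mol, as far as that range reaches from the median; the two margins come from how far the corrections scatter; the error of the level itself is in neither. This step by the coarser rule: -10.8 kcal/mol unchanged, against -11.5 kcal/mol from the calculation, a gap of 0.7 kcal/mol, inside that rule's margin of 1.8 kcal/mol. The class's rule yields -10.8 kcal/mol less 0.8 kcal/mol, that is -11.6 kcal/mol, and leaves 0.1 kcal/mol to the computed -11.5 kcal/mol: inside the class's margin of 0.2 kcal/mol; here the class's rule comes nearer.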